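Start with the bonds in `[CH:2]#[CH:4].CCC[S:9][OH:3]>>CCC[S@:9]([CH:4]=[CH2:2])=[O:3]`: C2-H3 and C4-S9 have to form, and O3-H3 has to break. So two bonds form and one breaks, and you can read all three off the drawing. H3 leaves O3 and lands on C2, while S9, which carries the propyl chain, takes C4. In the product, O3 is still attached to sulfur, now by a double bond, and the two alkyne carbons are joined by a double bond. As drawn, from left to right, this step is a syn addition of a sulfenic acid to an alkyne over five centres, giving the vinyl sulfoxide.

Now today's question: how high is the saddle point between these two ends? And when somebody tells you "the barrier", which kind of energy, which zero, which level and which medium do they mean? Let us fix one convention, so that you have a place to stand. What follows is electronic energy at ωB97M-V/def2-TZVP on geometries from B3LYP-D3(BJ)/def2-SVP in the gas phase, with each barrier counted from the separated molecules, wherever nothing else is named. On that footing the calculation gives a barrier of 13.3 kcal/mol above the separated molecules, in electronic energy at ωB97M-V/def2-TZVP//B3LYP-D3(BJ)/def2-SVP in the gas phase.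

What does the kind of energy do to that number? Walk through the kinds with me. With zero-point energy, the saddle point sits at a barrier of 12.3 kcal/mol above the separated molecules, in electronic energy with zero-point energy at ωB97M-V/def2-TZVP//B3LYP-D3(BJ)/def2-SVP in the gas phase. Enthalpy brings a barrier of 11.2 kcal/mol above the separated molecules, in enthalpy at ωB97M-V/def2-TZVP//B3LYP-D3(BJ)/def2-SVP in the gas phase. Go on to free energy and you meet a barrier of 22.2 kcal/mol above the separated molecules, in free energy (harmonic, 1 atm) at ωB97M-V/def2-TZVP//B3LYP-D3(BJ)/def2-SVP in the gas phase. Give the low modes their own treatment and you read a barrier of 22.5 kcal/mol above the separated molecules, in free energy (low modes after Grimme, 1 atm) at ωB97M-V/def2-TZVP//B3LYP-D3(BJ)/def2-SVP in the gas phase. And the standard state? The standard state of a dissolved species is the fixed concentration to which its free energy refers. Written for that state, the harmonic treatment gives a barrier of 20.3 kcal/mol above the separated molecules, in free energy (harmonic, 1 M) at ωB97M-V/def2-TZVP//B3LYP-D3(BJ)/def2-SVP in the gas phase, and the low-mode treatment gives a barrier of 20.6 kcal/mol above the separated molecules, in free energy (low modes after Grimme, 1 M) at ωB97M-V/def2-TZVP//B3LYP-D3(BJ)/def2-SVP in the gas phase.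

Now keep the structures and change only the method behind the energy. What do you get? One set of structures, the saddle point and the minima on both sides as optimised at B3LYP-D3(BJ)/def2-SVP, gives a barrier in electronic energy above the separated molecules in the gas phase of 7.7 kcal/mol at B3LYP-D3(BJ)/def2-SVP, 9.0 kcal/mol at B3LYP-D3(BJ)/def2-TZVP, 4.9 kcal/mol at PBE0-D3(BJ)/def2-SVP and 13.3 kcal/mol at ωB97M-V/def2-TZVP. How do those values stand against the level that made the geometries? With B3LYP-D3(BJ)/def2-SVP as the reference, B3LYP-D3(BJ)/def2-TZVP//B3LYP-D3(BJ)/def2-SVP gives a barrier, counted from the separated molecules, that is 1.3 kcal/mol higher, in electronic energy in the gas phase. With B3LYP-D3(BJ)/def2-SVP as the reference, PBE0-D3(BJ)/def2-SVP//B3LYP-D3(BJ)/def2-SVP gives a barrier, counted from the separated molecules, that is 2.8 kcal/mol lower, in electronic energy in the gas phase.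

One setting remains: the medium. Take a first solvent through two continuum models. Going from the gas phase to a conductor-like polarizable continuum model of acetonitrile at B3LYP-D3(BJ)/def2-SVP, in electronic energy, raises the barrier, counted from the separated molecules, by 3.2 kcal/mol, and going from the gas phase to the SMD (solvation model based on density) continuum model of acetonitrile at B3LYP-D3(BJ)/def2-SVP, in electronic energy, raises the barrier, counted from the separated molecules, by 2.5 kcal/mol. Then take a second solvent through the same pair of models. Going from the gas phase to a conductor-like polarizable continuum model of toluene at B3LYP-D3(BJ)/def2-SVP, in electronic energy, raises the barrier, counted from the separated molecules, by 1.9 kcal/mol, and going from the gas phase to the SMD (solvation model based on density) continuum model of toluene at B3LYP-D3(BJ)/def2-SVP, in electronic energy, moves the barrier, counted from the separated molecules, by 1.0 kcal/mol: the two values count as about the same.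

Where does the step lead? The path ends in `C=C[S@](=O)CCC`, the vinyl sulfoxide. You find a -20.9 kcal/mol reaction energy between the minima at the two ends of the path, in electronic energy at B3LYP-D3(BJ)/def2-SVP in the gas phase. The step has a -27.3 kcal/mol reaction energy between the minima at the two ends of the path, in electronic energy at ωB97M-V/def2-TZVP//B3LYP-D3(BJ)/def2-SVP in the gas phase.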